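Look at what the forecaster had in front of it: the structures of reactant and product, the list of bonds that change, the level and the medium of the calculation, and the question. What it lacked was any number from the calculation. Here is the drawing it worked from: `Clc1ccc([C:3]2=[CH:5][C@H:9]([SiH3:8])[CH:1]=[CH:6]2)cc1>>Clc1ccc([C:3]2=[CH:6][C@@H:1]([SiH3:8])[CH:9]=[CH:5]2)cc1`. The step drawn here, read from left to right, is a [1,5]-sigmatropic shift of a silyl group around a cyclopentadiene ring.

What can you read off the drawing? Each side is a five-membered carbon ring carrying a chlorophenyl group and a silyl group. On the left, Si8 is bonded to C9, the saturated ring carbon, whose ring neighbours are C5 and C1. C3 carries the chlorophenyl group, and C3-C5 and C1-C6 are the two double bonds of the ring. On the right, Si8 is bonded to C1, and the double bonds are C6-C3 and C9-C5. Which bonds change? Si8-C9 breaks and Si8-C1 forms. C3-C5 and C1-C6 each drop to a single bond, while C9-C5 and C6-C3 each rise to a double bond.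

Now follow the forecaster. It reasoned that C9 and C1 both stand one carbon away from C3, on opposite sides of the ring. It concluded that reactant and product are the same positional isomer, related by a mirror. The transition state should therefore be central, with the silicon bridging C1 and C9 symmetrically. Both partial silicon-carbon bonds should have equal lengths, stretched beyond a normal single bond but short of cleavage.

What about the height of the climb? The forecaster argued that silyl groups should migrate easily because silicon is large and polarizable and can use low-lying orbitals to hold a bridging arrangement. It reasoned that the ring should be stabilised as a delocalized pi system in the transition state. The chlorophenyl group on C3 should neither help nor hinder much, since it should conjugate with the diene both before and during the shift. The forecaster concluded that the barrier should be low.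

Now the calculation. It locates a saddle point with a single imaginary frequency of 371i cm-1, and along the path the bonds change in one stage. One convention comes in at this point: energies are given in electronic energy at ωB97M-V/def2-TZVP//B3LYP-D3(BJ)/def2-SVP in the gas phase, unless something else is named, and a barrier is counted from the minimum at the reactant end of the path.

How high is the climb? The calculation arrives at a 12.8 kcal/mol barrier in electronic energy above the minimum at the reactant end of the path at ωB97M-V/def2-TZVP//B3LYP-D3(BJ)/def2-SVP in the gas phase. The blind forecast of 14.5 kcal/mol for the barrier in electronic energy above the minimum at the reactant end of the path at ωB97M-V/def2-TZVP//B3LYP-D3(BJ)/def2-SVP in the gas phase lies 1.7 kcal/mol over the calculated value and counts as a hit. And what separates the two ends of the path? You have a reaction energy of 0.1 kcal/mol in electronic energy between the minima at the two ends of the path at ωB97M-V/def2-TZVP//B3LYP-D3(BJ)/def2-SVP in the gas phase.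

Turn to the silicon bonds, beginning with the one that breaks. The path opens with an Si8-C9 distance of 1.92 Å at the reactant end of the path. The optimised saddle point has an Si8-C9 distance of 2.16 Å at the transition state. The forecast of 2.28 Å for Si8-C9 is 0.12 Å longer than the calculated value and counts as a hit. For the bond that forms, the saddle point has an Si8-C1 distance of 2.16 Å. The forecast of 2.28 Å for Si8-C1 is 0.12 Å longer than the calculated value and counts as a hit. Si8-C1 at the transition state, 2.16 Å, and Si8-C9, 2.16 Å, are about the same. The path closes with an Si8-C1 distance of 1.92 Å at the product end of the path.

What do the electrons do along the way? By bond order is meant the Wiberg bond order in the IAO basis, by charge the IAO charge, at B3LYP-D3(BJ)/def2-SVP. On silicon you compare Si8 with a charge of 0.65 e at the reactant end of the path with Si8 with a charge of 0.68 e at the transition state. On C9 the pair is C9 with a charge of -0.35 e at the reactant end of the path and C9 with a charge of -0.24 e at the transition state. On C1 the pair is C1 with a charge of -0.15 e at the reactant end of the path and C1 with a charge of -0.24 e at the transition state.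

How far have the bonds come at the saddle point? For silicon you find Si8-C1 with a bond order of 0.42 and Si8-C9 with a bond order of 0.43. Around the ring, the calculation has C9-C5 with a bond order of 1.35 beside C1-C6 with a bond order of 1.35. At C3, the carbon with the chlorophenyl group, the two ring bonds are C6-C3 with a bond order of 1.39 and C3-C5 with a bond order of 1.39. Si8-C1 has made 50% of its change in bond order, and Si8-C9 has made 50% of its change in bond order. On average the two forming and breaking bonds stand at 50% of their change in bond order, with a synchronicity of 1.00 at the transition state. Si8-C1 makes up 50% of the stretching of the two forming and breaking bonds in the imaginary mode, and Si8-C9 makes up 50% of the stretching of the two forming and breaking bonds in the imaginary mode. The blind forecast that the transition state would be central holds: this is a central transition state.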